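Let us put the two starting molecules on the board: `CO[C:1](=[O:4])[N-:7][N+:5]#[C:6]c1c(F)c(F)c(F)c(F)c1F` and `CO[C:1](=[O:4])[N-:7][N+:5]#[C:6]C#N`. We read them from the left. C1 carries the methoxy group and the carbonyl oxygen O4, and it is bonded to N7, which bears the formal negative charge. N7 is bonded to N5, which bears the formal positive charge, and N5 is triply bonded to C6. The two drawings part only at the group on C6: a pentafluorophenyl ring in one, a cyano group in the other.

Now we draw the step for the pentafluorophenyl member, `CO[C:1](=[O:4])[N-:7][N+:5]#[C:6]c1c(F)c(F)c(F)c(F)c1F>>CO[c:1]1[o:4][c:6](-c2c(F)c(F)c(F)c(F)c2F)[n:5][n:7]1`, and for the cyano member, `CO[C:1](=[O:4])[N-:7][N+:5]#[C:6]C#N>>CO[c:1]1[o:4][c:6](C#N)[n:5][n:7]1`. O4 reaches C6, and the C6-O4 bond forms. In the same step C1-O4 drops to a single bond, N5-C6 drops to a double bond and N7-C1 rises to a double bond. Each product holds a ring of five atoms. The group we changed sits on C6, an atom that gains a bond. What does the change do to the barrier? Where at the transition state does it show: in the new bond's length, or in the charges at its two ends?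

Before we write down an energy, one convention: unless the sentence names something else, read every energy as electronic energy at ωB97M-V/def2-TZVP on geometries from B3LYP-D3(BJ)/def2-SVP in the gas phase and every barrier as measured from the minimum at the reactant end of the path. From the pentafluorophenyl member to the cyano member the barrier in electronic energy above the minimum at the reactant end of the path at ωB97M-V/def2-TZVP//B3LYP-D3(BJ)/def2-SVP in the gas phase goes up by 1.9 kcal/mol, from 8.3 kcal/mol to 10.2 kcal/mol.

Now we look at each transition state. Bond orders are Wiberg bond orders in the IAO basis and charges are IAO charges, at B3LYP-D3(BJ)/def2-SVP. The transition state is early in both members. The bond to ask about is C6-O4. How long is it in each member? C6-O4 at the transition state of the pentafluorophenyl member, 2.15 Å, and that bond at the transition state of the cyano member, 2.15 Å, are about the same. We move to the carbon end of that bond, where the charge on C6 at the transition state of the pentafluorophenyl member, 0.16 e, is more positive than that at the transition state of the cyano member, 0.13 e. And at the oxygen end, the charge on O4 at the transition state of the pentafluorophenyl member, -0.48 e, is more negative than that at the transition state of the cyano member, -0.44 e.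

Where does each step end? The reaction energy in electronic energy between the minima at the two ends of the path at ωB97M-V/def2-TZVP//B3LYP-D3(BJ)/def2-SVP in the gas phase for the cyano member, -29.2 kcal/mol, is lower than that for the pentafluorophenyl member, -26.9 kcal/mol.

We add two barriers to the board. The pentafluorophenyl member shows a barrier of 12.0 kcal/mol in electronic energy above the minimum at the reactant end of the path at B3LYP-D3(BJ)/def2-SVP in the gas phase for the pentafluorophenyl member. The cyano member shows a barrier of 14.1 kcal/mol in electronic energy above the minimum at the reactant end of the path at B3LYP-D3(BJ)/def2-SVP in the gas phase for the cyano member.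

Does the charge on O4 go along with the barrier here?

In this pair the lower barrier in electronic energy above the minimum at the reactant end of the path at ωB97M-V/def2-TZVP//B3LYP-D3(BJ)/def2-SVP in the gas phase goes with the more negative charge on O4 at the transition state.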